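`[CH:1]#[N+:9][O-:3].O=C1CCC[C:2](Cl)=[CH:7]1`

The atoms at which the bonds change form a ring of five at the transition state: C1, N9 and O3 from the three-atom partner, C2 and C7 from the other. The three-atom partner is `[CH:1]#[N+:9][O-:3]`, in which C1 carries a hydrogen and is drawn with a triple bond to N9, N9 bears the formal positive charge, and O3 bears the formal negative one. The other partner is `O=C1CCC[C:2](Cl)=[CH:7]1`, a six-membered carbocycle with a ketone group. In that carbocycle C7 is the ring carbon next to the carbonyl carbon, and C2, joined to C7 by the drawn double bond, carries the chlorine.

The product `O=C1CCC[C@:2]2(Cl)[CH:1]=[N:9][O:3][C@H:7]12` shows what has to happen. C1-C2 forms. O3-C7 forms. C1-N9 drops to a double bond, and C2-C7 drops to a single bond. The result is a new five-membered heterocycle that shares the C2-C7 edge with the carbocycle, so that the chlorine ends up at one ring-fusion carbon and the ketone group stands next to the other. The whole change is written `[CH:1]#[N+:9][O-:3].O=C1CCC[C:2](Cl)=[CH:7]1>>O=C1CCC[C@:2]2(Cl)[CH:1]=[N:9][O:3][C@H:7]12`.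

From the drawings alone several things stay open. Does the ring close in a single event, or is there a halt on the way? Where on the path does the transition state lie, and how high is it? How far has each of the two new bonds come at the points where the path is sampled?

Two conventions are needed for what comes next. For the bonds, bond orders are Wiberg bond orders in the IAO basis. For the energies, energies are given in electronic energy at B3LYP-D3(BJ)/def2-SVP in the gas phase, unless something else is named, and a barrier is counted from the complex of the two partners.

On the question of a halt, the calculation finds that the path runs in one stage. The path can then be read from the reactant end, with attention to the two distances that separate the partners, one from C1 and one from O3. In the computed structures, at 4% of the stretch of the path in which the bonds change the electronic energy at B3LYP-D3(BJ)/def2-SVP in the gas phase is 12.3 kcal/mol above the complex of the two partners, with C1-C2 at 2.49 Å (bond order 0.07), O3-C7 at 2.57 Å (0.05).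

The next thing to look for is the top of the profile. According to the calculation, the transition state lies at 32% of the stretch of the path in which the bonds change, and judged by how far the bond changes have come, the transition state is early. The height of this saddle point comes out as a 20.1 kcal/mol barrier in electronic energy above the complex of the two partners at B3LYP-D3(BJ)/def2-SVP in the gas phase. A single-point evaluation on the same geometry yields a 23.1 kcal/mol barrier in electronic energy above the complex of the two partners at ωB97M-V/def2-TZVP//B3LYP-D3(BJ)/def2-SVP in the gas phase.

How far along must one go to find each new bond at the midpoint of its change? For the carbon-carbon bond, C1-C2 is half changed at 39% of the stretch of the path in which the bonds change. For the carbon-oxygen bond, O3-C7 is half changed at 57% of that stretch. These two values are all that the calculation offers on the relative timing, and this discussion adds no ranking to them.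

What remains is the product end of the stretch, where the same two contacts and the energy are to be inspected once again in the closing heterocycle. There, at 96% of the stretch of the path in which the bonds change the electronic energy at B3LYP-D3(BJ)/def2-SVP in the gas phase is 17.9 kcal/mol below the complex of the two partners, with C1-C2 at 1.52 Å (bond order 0.97), O3-C7 at 1.68 Å (0.80).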